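Take only what the drawings show at the start: which groups sit on the reacting atoms, and which atoms are joined. For the methoxy member the step is drawn as `C/[N+:6]([CH2-:7])=[CH:1]/[C:8](C)=O.CO/[CH:5]=[CH:9]/C>>CO[C@@H:5]1[C@H:1]([C:8](C)=O)[N:6](C)[CH2:7][C@H:9]1C`. The dipole `[CH2-:7]/[N+:6](C)=[CH:1]\[C:8](C)=O` carries an acetyl group on C1, a methyl group on N6 and a bare methylene end at C7. Its partner `C/[CH:9]=[CH:5]/OC` has a methoxy group on C5 and a methyl group on C9. The second member keeps all of this and places a trifluoromethyl group on C5, in the partner `C/[CH:9]=[CH:5]/C(F)(F)F`. The one change therefore stands on an atom that gains a bond, for C1-C5 and C7-C9 are the two bonds that form. The product `CO[C@H]1[C@H](C)CN(C)[C@H]1C(C)=O` has a ring of five atoms.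

What should this change do to the barrier? The forecaster pictured the dipole as reacting through a high-lying occupied orbital at C7. It reasoned that such a dipole would pair best with an alkene whose empty orbital is low. The trifluoromethyl group was thought to lower that orbital and make C9 the natural electrophilic site. The methoxy group was thought to do the opposite and leave the pairing mismatched. The forecaster concluded that the trifluoromethyl member would have the lower barrier. The forecaster guessed a size for that gap as well.

For the energies, the level is ωB97M-V/def2-TZVP//B3LYP-D3(BJ)/def2-SVP in the gas phase, the energies are given in electronic energy and a barrier is counted from the separated molecules, unless something else is named. Each member's transition state is the endo one; the exo paths are not compared here. Endo and exo go by the alkene's methyl group here, and not by its trifluoromethyl or ether group. On the direction of the effect: the blind forecast that the trifluoromethyl member would have the lower barrier holds: the barrier in electronic energy above the separated molecules at ωB97M-V/def2-TZVP//B3LYP-D3(BJ)/def2-SVP in the gas phase for the methoxy member, 8.9 kcal/mol, is higher than that for the trifluoromethyl member, 7.6 kcal/mol. The blind forecast of 6.0 kcal/mol for the gap by which the trifluoromethyl member would lie below the other, both barriers taken in electronic energy above the separated molecules at ωB97M-V/def2-TZVP//B3LYP-D3(BJ)/def2-SVP in the gas phase, came out 4.7 kcal/mol too large. What is the effect, then, from one member to the other? The barrier in electronic energy above the separated molecules at ωB97M-V/def2-TZVP//B3LYP-D3(BJ)/def2-SVP in the gas phase of the trifluoromethyl member lies 1.3 kcal/mol below that of the methoxy member.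

An energy alone tells nothing of the geometry. What has to be known is where each bond stands at the transition state. For what comes next, charges are IAO charges and bond orders are Wiberg bond orders in the IAO basis, at B3LYP-D3(BJ)/def2-SVP. Where on the path does the saddle point lie? The transition state is early in both members.

The changed group stands on C5. The bond to ask about now is C1-C5, the new bond at that atom. C1-C5 at the transition state of the trifluoromethyl member, 2.57 Å, is shorter than that bond at the transition state of the methoxy member, 2.77 Å. And C7-C9, the new bond at the carbon bearing the methyl group? C7-C9 at the transition state of the methoxy member, 2.03 Å, is shorter than that bond at the transition state of the trifluoromethyl member, 2.23 Å. How evenly do the two bonds form within each member? C1-C5 at the transition state of the methoxy member, 2.77 Å, is longer than C7-C9, 2.03 Å; at the transition state of the methoxy member, C1-C5 is less advanced than C7-C9. C1-C5 at the transition state of the trifluoromethyl member, 2.57 Å, is longer than C7-C9, 2.23 Å. Where does the step end? The reaction energy in electronic energy between the separate, relaxed molecules of the two sides at ωB97M-V/def2-TZVP//B3LYP-D3(BJ)/def2-SVP in the gas phase for the trifluoromethyl member, -55.5 kcal/mol, is lower than that for the methoxy member, -53.9 kcal/mol.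

That leaves the charges on the four atoms that gain a bond. Begin at C5, which carries the changed group: the charge on C5 at the transition state of the trifluoromethyl member, -0.24 e, is more negative than that at the transition state of the methoxy member, 0.07 e. At C1, its partner in the new bond, the charge on C1 at the transition state of the trifluoromethyl member, -0.18 e, is more positive than that at the transition state of the methoxy member, -0.23 e. At the methylene end, the charge on C7 at the transition state of the trifluoromethyl member, -0.20 e, is more negative than that at the transition state of the methoxy member, -0.17 e. Its partner remains: the charge on C9 at the transition state of the trifluoromethyl member, -0.13 e, is more positive than that at the transition state of the methoxy member, -0.19 e.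

Does the charge on C9 go along with the barrier here?

In this pair the lower barrier in electronic energy above the separated molecules at ωB97M-V/def2-TZVP//B3LYP-D3(BJ)/def2-SVP in the gas phase goes with the less negative charge on C9 at the transition state.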